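`C=C[N:6]=[N+:2]=[N-:3].C[C:8](C1CC1)=[CH2:1]`

Both reactions start from the same azide, `C=C[N:6]=[N+:2]=[N-:3]`, with its vinyl group on N6 and the chain running on through N2 to the terminal N3. Both alkene partners also carry the same bare methylene end, C1, and the same methyl group on C8. Here is the reaction as drawn for the cyclopropyl member: `C=C[N:6]=[N+:2]=[N-:3].C[C:8](C1CC1)=[CH2:1]>>C=C[N:6]1[N:2]=[N:3][C@@:8](C)(C2CC2)[CH2:1]1`. Reading across the arrow, N6-C1 forms and N3-C8 forms in the same step, and C1-C8 and N6-N2 each drop to a single bond. The product has a five-membered ring made of N6, N2, N3, C8 and C1.

One thing changes. The alkene is `[CH2:1]=[C:8](C)C1CC1` in one reaction and `[CH2:1]=[C:8](C)OC` in the other. A three-membered carbon ring on C8 gives way to a methoxy group attached through its oxygen. The swap sits directly on a reacting atom, one that picks up a new bond to nitrogen. What does this do to the barrier? What happens at the changed carbon, and what happens at the other end of the alkene?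

Start with the energy of the step. The level is ωB97M-V/def2-TZVP//B3LYP-D3(BJ)/def2-SVP in the gas phase, the energies are given in electronic energy and a barrier is counted from the separated molecules, unless something else is named. In the calculation, going from the methoxy member to the cyclopropyl member lowers the barrier in electronic energy above the separated molecules at ωB97M-V/def2-TZVP//B3LYP-D3(BJ)/def2-SVP in the gas phase by 6.0 kcal/mol, from 27.7 kcal/mol to 21.7 kcal/mol.

Now for the two transition states. The bond orders are of Wiberg's kind, in the IAO basis and the charges are IAO charges, at B3LYP-D3(BJ)/def2-SVP. The bond on the changed carbon comes up for inspection here. In the optimised structures, N3-C8 at the transition state of the cyclopropyl member, 2.15 Å, is shorter than that bond at the transition state of the methoxy member, 2.20 Å. Next comes the bond at the methylene end, along with the nitrogen it joins: the two members are about the same in the N6-C1 distance and the charge on N6, all at the transition state.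

How do the two new bonds compare inside each structure? For the methoxy reaction, N3-C8 at the transition state of the methoxy member, 2.20 Å, is longer than N6-C1, 2.14 Å. For the cyclopropyl reaction, N6-C1 at the transition state of the cyclopropyl member, 2.16 Å, and N3-C8, 2.15 Å, are about the same.

The charges come next, starting on the carbon that carries the group. At that atom, the charge on C8 at the transition state of the methoxy member, 0.21 e, is more positive than that at the transition state of the cyclopropyl member, 0.03 e. Its new partner comes into view as well: the charge on N3 at the transition state of the methoxy member, -0.20 e, is more negative than that at the transition state of the cyclopropyl member, -0.16 e. At the methylene end, the charge on C1 at the transition state of the methoxy member, -0.28 e, is more negative than that at the transition state of the cyclopropyl member, -0.25 e.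

Where on the path do these structures stand? Computed for this pair, the transition state is early in both members.

And where does the step end? Once the ring is closed, the reaction energy in electronic energy between the separate, relaxed molecules of the two sides at ωB97M-V/def2-TZVP//B3LYP-D3(BJ)/def2-SVP in the gas phase for the cyclopropyl member, -34.9 kcal/mol, is lower than that for the methoxy member, -30.8 kcal/mol.

One more pair of barriers remains to be read beside the first. Computed with the method used for the geometries, the barrier in electronic energy above the separated molecules at B3LYP-D3(BJ)/def2-SVP in the gas phase for the cyclopropyl member, 15.0 kcal/mol, is lower than that for the methoxy member, 20.3 kcal/mol.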